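We put the step on the board: `CC(C)[C@H:8](C(F)F)[C:7](=O)[CH:9]=[N+:5]=[N-:4]>>CC(C)[C@H:8](C(F)F)[CH:9]=[C:7]=O.[N:5]#[N:4]`. C7 is the carbonyl carbon. On one side it carries C8, which bears an isopropyl group, a difluoromethyl group and one hydrogen. On the other side it carries C9, the diazo carbon, which has one hydrogen and is bonded to N5, and N4 is the terminal nitrogen. Reading across, C8-C9 forms, C8-C7 breaks, C9-N5 breaks, C7-C9 rises to a double bond, and N4-N5 rises to a triple bond. The step drawn here, read from left to right, is a Wolff rearrangement.

The forecaster reasoned that a secondary carbon such as C8 should migrate better than a primary one. It thought the difluoromethyl group would pull electron density from C8 and blunt that advantage. It judged that the migration would be harder than for a plain secondary alkyl group. The forecaster also reasoned that the step should run downhill, since dinitrogen should be an exceptionally stable molecule to lose.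

Before we write any number, we fix our terms. Energies are given in electronic energy at ωB97M-V/def2-TZVP//B3LYP-D3(BJ)/def2-SVP in the gas phase, unless something else is named, and a barrier is counted from the reactant at its lowest located minimum. For the climb to the saddle point, the calculation finds a barrier in electronic energy above the reactant at its lowest located minimum at ωB97M-V/def2-TZVP//B3LYP-D3(BJ)/def2-SVP in the gas phase that comes to 33.7 kcal/mol. The blind forecast of 30.0 kcal/mol for the barrier in electronic energy above the reactant at its lowest located minimum at ωB97M-V/def2-TZVP//B3LYP-D3(BJ)/def2-SVP in the gas phase lies 3.7 kcal/mol under the calculated value.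

Now we go through the kinds of energy for this same saddle point. First on the board is a barrier in electronic energy with zero-point energy above the reactant at its lowest located minimum at ωB97M-V/def2-TZVP//B3LYP-D3(BJ)/def2-SVP in the gas phase that comes to 29.8 kcal/mol. Next we write a barrier in enthalpy above the reactant at its lowest located minimum at ωB97M-V/def2-TZVP//B3LYP-D3(BJ)/def2-SVP in the gas phase that comes to 30.6 kcal/mol. The free energy of activation is the difference in free energy between the saddle point and the reactant, the quantity that enters the rate constant. Here we have a barrier in free energy (harmonic, 1 atm) above the reactant at its lowest located minimum at ωB97M-V/def2-TZVP//B3LYP-D3(BJ)/def2-SVP in the gas phase that comes to 28.2 kcal/mol. A second treatment of the vibrations brings a barrier in free energy (low modes after Grimme, 1 atm) above the reactant at its lowest located minimum at ωB97M-V/def2-TZVP//B3LYP-D3(BJ)/def2-SVP in the gas phase that comes to 28.8 kcal/mol. The other standard state gives us a barrier in free energy (harmonic, 1 M) above the reactant at its lowest located minimum at ωB97M-V/def2-TZVP//B3LYP-D3(BJ)/def2-SVP in the gas phase that comes to 28.2 kcal/mol, and beside it we put a barrier in free energy (low modes after Grimme, 1 M) above the reactant at its lowest located minimum at ωB97M-V/def2-TZVP//B3LYP-D3(BJ)/def2-SVP in the gas phase that comes to 28.8 kcal/mol.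

Now we keep the geometries and change the method. The barrier in electronic energy above the reactant at its lowest located minimum in the gas phase, always with the saddle point and the minima on both sides as optimised at B3LYP-D3(BJ)/def2-SVP, comes to 43.7 kcal/mol at B3LYP-D3(BJ)/def2-SVP, 39.9 kcal/mol at M06-2X/6-31G(d), 39.2 kcal/mol at ωB97X-D/def2-TZVP and 33.7 kcal/mol at ωB97M-V/def2-TZVP. We can also read these as steps away from the method that made the geometries. Going from B3LYP-D3(BJ)/def2-SVP to M06-2X/6-31G(d)//B3LYP-D3(BJ)/def2-SVP, in electronic energy in the gas phase, lowers the barrier, counted from the reactant at its lowest located minimum, by 3.8 kcal/mol. Likewise, going from B3LYP-D3(BJ)/def2-SVP to ωB97X-D/def2-TZVP//B3LYP-D3(BJ)/def2-SVP, in electronic energy in the gas phase, lowers the barrier, counted from the reactant at its lowest located minimum, by 4.5 kcal/mol.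

Last, we surround the molecule with a continuum, using two media and two models for each. Going from the gas phase to a conductor-like polarizable continuum model of acetonitrile at B3LYP-D3(BJ)/def2-SVP, in electronic energy, moves the barrier, counted from the reactant at its lowest located minimum, by 0.2 kcal/mol, which counts as about the same, and going from the gas phase to the SMD (solvation model based on density) continuum model of acetonitrile at B3LYP-D3(BJ)/def2-SVP, in electronic energy, moves the barrier, counted from the reactant at its lowest located minimum, by 0.7 kcal/mol, which counts as about the same. For the other medium, going from the gas phase to a conductor-like polarizable continuum model of toluene at B3LYP-D3(BJ)/def2-SVP, in electronic energy, moves the barrier, counted from the reactant at its lowest located minimum, by 0.0 kcal/mol, which counts as about the same, and going from the gas phase to the SMD (solvation model based on density) continuum model of toluene at B3LYP-D3(BJ)/def2-SVP, in electronic energy, moves the barrier, counted from the reactant at its lowest located minimum, by 0.9 kcal/mol, which counts as about the same.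

That leaves the place where the step leads, `CC(C)[C@@H](C=C=O)C(F)F` and `N#N`. The calculation reports a -33.4 kcal/mol reaction energy in electronic energy between the minima at the two ends of the path at ωB97M-V/def2-TZVP//B3LYP-D3(BJ)/def2-SVP in the gas phase. Beside it we write a -22.8 kcal/mol reaction energy in electronic energy between the minima at the two ends of the path at B3LYP-D3(BJ)/def2-SVP in the gas phase. The third entry on the board is a -33.1 kcal/mol reaction energy in electronic energy between the separate, relaxed molecules of the two sides at ωB97M-V/def2-TZVP//B3LYP-D3(BJ)/def2-SVP in the gas phase. The blind forecast of -26.0 kcal/mol for the reaction energy in electronic energy between the separate, relaxed molecules of the two sides at ωB97M-V/def2-TZVP//B3LYP-D3(BJ)/def2-SVP in the gas phase lies 7.1 kcal/mol over the calculated value.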